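Which bonds have to be made and which broken, named by atom labels, in the step `C[C:4]#[N+:9][S-:6].COC(=O)[C:8]#[C:3]C(F)(F)F>>COC(=O)[c:8]1[c:4](C)[n:9][s:6][c:3]1C(F)(F)F`? The step drawn here, read from left to right, is a 1,3-dipolar cycloaddition of a nitrile sulfide to an alkyne. Two bonds have to be made, C4-C8 and S6-C3, each joining an atom of one molecule to an atom of the other. No bonded pair of atoms comes apart, yet two triple bonds are gone: C4-N9 and C8-C3 each stand on the product side as a bond of the ring. The nitrile sulfide is a chain of four heavy atoms: a methyl group on C4, C4 triply bonded to N9, and N9 bonded to the terminal atom S6. N9 bears a formal positive charge and S6 a formal negative charge. The other reactant is an alkyne with C8 and C3 as the two ends of its triple bond. C8, the new partner of C4, carries a methyl ester group, and C3, the new partner of S6, carries a trifluoromethyl group. The product is one neutral molecule, an isothiazole, whose ring of five atoms runs C8, C4, N9, S6, C3, with nitrogen and sulfur as neighbours and neither of them charged.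

A reaction energy is the difference between the separate, relaxed molecules of the two sides; one set of geometries, optimised at B3LYP-D3(BJ)/def2-SVP, serves both levels; the energies are electronic, in the gas phase. From B3LYP-D3(BJ)/def2-SVP to ωB97M-V/def2-TZVP this step's reaction energy goes from -88.4 kcal/mol to -93.7 kcal/mol; the shift is -5.3 kcal/mol. Within the class, over 396 counted steps, shifts run from -8.3 kcal/mol to -4.7 kcal/mol in eight cases of ten, with a median of -6.5 kcal/mol; among those counted, this step lies inside that span. For a further step in this class, its reaction energy at B3LYP-D3(BJ)/def2-SVP less 6.5 kcal/mol stands for the one at ωB97M-V/def2-TZVP, allowing 1.8 kcal/mol, as far as that span reaches from the median; such a margin covers the move from one level to the other and says nothing of the error left at the second. For this step the rule yields -88.4 kcal/mol less 6.5 kcal/mol, that is -94.9 kcal/mol; the value computed at ωB97M-V/def2-TZVP is -93.7 kcal/mol, 1.2 kcal/mol away, inside the margin.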